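Which bonds change when this carboxylic acid adds to this carbodiimide?

Let us begin with the groups on the reacting atoms, as drawn in `C[N:4]=[C:1]=[N:7]c1ncco1.C[C:5](=[O:2])[OH:10]>>C/[N:4]=[C:1](/[NH:7]c1ncco1)[O:2][C:5](C)=[O:10]`.

As drawn, from left to right, this step is an addition of a carboxylic acid to a carbodiimide over a ring of six, giving the O-acylisourea.

On the left, the carbodiimide has C1 at its centre, double-bonded to N4 and to N7. N4 carries a methyl group. N7 carries an oxazole ring, attached through the ring carbon that stands between the ring nitrogen and the ring oxygen. In the acid, C5 carries a methyl group, a double bond to O2 and a single bond to O10, and O10 carries H10.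

On the right stands one molecule, in which C1 has three neighbours: N4, N7 and O2. Two bonds are new there, and one is gone. O10-H10 breaks, and H10 passes from O10 to the nitrogen that bears the ring, where N7-H10 forms. C1-O2 forms as well, joining the acid's former carbonyl oxygen to the central carbon. N7-C1 drops to a single bond. O2, now the link between C1 and C5, has lost its double bond: O2-C5 drops to a single bond, and C5-O10 rises to a double bond.

The geometries come from B3LYP-D3(BJ)/def2-SVP and stay the same at both levels; reaction energies are differences between the separate, relaxed molecules of the two sides; the energies are electronic, in the gas phase.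

This step's reaction energy is -15.5 kcal/mol at B3LYP-D3(BJ)/def2-SVP and -9.2 kcal/mol at B3LYP-D3(BJ)/def2-TZVP: a shift of +6.3 kcal/mol.

In this class, with 71 steps counted, the same change of level shifts the reaction energy by +6.5 kcal/mol in the median, by +6.1 kcal/mol to +7.3 kcal/mol in eight of ten; this step is not among those counted; it lies inside that span.

For a further step in this class, the class's rule gives that step's reaction energy at B3LYP-D3(BJ)/def2-TZVP as the one at B3LYP-D3(BJ)/def2-SVP plus 6.5 kcal/mol, with a margin of 0.8 kcal/mol (how far that span reaches from its median); the margin tells how well the one level can stand in for the other in this class, not how accurate either is.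

For this step the rule yields -15.5 kcal/mol plus 6.5 kcal/mol, that is -9.0 kcal/mol; the calculation at B3LYP-D3(BJ)/def2-TZVP has -9.2 kcal/mol, a gap of 0.2 kcal/mol, inside the margin; the rule aside, 6.3 kcal/mol separates the value at B3LYP-D3(BJ)/def2-SVP from the value at B3LYP-D3(BJ)/def2-TZVP.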